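`N#CC[N:9]=[N+:8]=[N-:1].CO/[CH:5]=[CH:2]\C>>CO[C@H:5]1[N:9](CC#N)[N:8]=[N:1][C@H:2]1C`

`N#CC[N:9]=[N+:8]=[N-:1].CC/[CH:5]=[CH:2]\C>>CC[C@@H:5]1[N:9](CC#N)[N:8]=[N:1][C@@H:2]1C`

Read from left to right, both reactions drawn here are of one class: each is a 1,3-dipolar cycloaddition of an azide to an alkene.

Same in the methoxy member and the ethyl member: the azide, a chain of three nitrogens, N9, N8 and N1, with a cyanomethyl group on N9, which is a methylene carbon carrying the cyano group. N1 is the terminal nitrogen of the chain. The alkene core is shared too: C5 and C2 are joined by a double bond, each carries one hydrogen, and C2 also bears a methyl group. Two bonds form in the same step, N9-C5 and N1-C2, and no bond breaks as drawn. C5-C2 drops to a single bond, and so does N9-N8. One group is changed, and it stands directly on C5, an atom that gains a bond. The methoxy member has a methoxy group there, joined to C5 through its oxygen. The ethyl member has an ethyl group there, joined to C5 through its methylene carbon. Each product is a ring of five atoms, N9, N8, N1, C2 and C5, with a double bond between N8 and N1. The cyanomethyl group stays on N9, next to the changed group on C5, and the methyl group stays on C2.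

Which barrier is the lower is said only for gaps over 1.0 kcal/mol; for either member a barrier is the height above the separated molecules; the geometries come from B3LYP-D3(BJ)/def2-SVP for both levels; electronic energy and the gas phase apply to every barrier here.

The methoxy member's barrier stands at 9.0 kcal/mol and the ethyl member's at 11.3 kcal/mol at B3LYP-D3(BJ)/def2-SVP: the methoxy member has the lower barrier, by 2.3 kcal/mol.

At B3LYP-D3(BJ)/def2-TZVP the barrier is 12.9 kcal/mol for the methoxy member and 15.1 kcal/mol for the ethyl member; the methoxy member's is the lower by 2.2 kcal/mol.

The barriers move by +3.9 kcal/mol for the methoxy member and by +3.8 kcal/mol for the ethyl member between B3LYP-D3(BJ)/def2-SVP and B3LYP-D3(BJ)/def2-TZVP; the ethyl member's barrier less the methoxy member's makes a gap of +2.3 kcal/mol before the change and of +2.2 kcal/mol after, a move of 0.1 kcal/mol.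

For the 490 pairs counted in this class, which 505 reactions make up, the median size of a barrier's move is 4.1 kcal/mol, that of a gap's move 0.5 kcal/mol; 1.0 kcal/mol or less is the move of eight gaps in ten; of the 278 pairs whose gap is called at B3LYP-D3(BJ)/def2-SVP, the order at B3LYP-D3(BJ)/def2-TZVP is the same in 234, the reverse in none and too close to call in 44; this pair is one of those counted.

If a further pair of this class is in question, the gap at B3LYP-D3(BJ)/def2-SVP carries over to B3LYP-D3(BJ)/def2-TZVP as it is, within 1.0 kcal/mol in eight cases of ten; against a gap's 0.5 kcal/mol, a barrier's own median move is 4.1 kcal/mol: twice as much or more; the 1.0 kcal/mol comes from the spread of the gaps' moves and says nothing of the error of either level.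

This pair's gap moves by 0.1 kcal/mol, within the allowance of 1.0 kcal/mol; the order of the two holds, with the methoxy member the lower at B3LYP-D3(BJ)/def2-SVP as at B3LYP-D3(BJ)/def2-TZVP.

How often such an estimate holds was counted on some computed cases of the class; for further cases it may hold less often.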